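Read as drawn, the six-membered ring of `CC(=O)[C:7]1=[CH:9][C@H:8](c2ccccc2)[N:5]=[N:3][CH2:2]1` places a phenyl group on C8, the carbon that also holds N5, and an acetyl group on C7. C7 is joined to C9 by the ring double bond and to C2, a bare methylene that holds N3. The reaction as drawn is `CC(=O)[C:7]1=[CH:9][C@H:8](c2ccccc2)[N:5]=[N:3][CH2:2]1>>CC(=O)[C:7](/[CH:9]=[CH:8]/c1ccccc1)=[CH2:2].[N:5]#[N:3]`. The step drawn here, read from left to right, is a retro-Diels-Alder loss of dinitrogen from a 3,6-dihydropyridazine to a diene. C8-N5 and C2-N3 break, C8-C9 and C7-C2 rise to double bonds, C9-C7 drops to a single bond, and N3-N5 rises to a triple bond as N3 and N5 leave as dinitrogen.

From these structures one would expect C8-N5 to stretch first and C2-N3 to follow, because density developing at C8 should spread into the phenyl ring. The forecaster reasoned that the diene conjugation would also start at the C9-C7 double bond next to C8. The forecaster argued that breaking C2-N3 would gain only the final closure of the diene. The forecaster pictured a pericyclic extrusion with one saddle point and no intermediate. The forecaster reasoned that the loss of dinitrogen would be strongly downhill, so the saddle should sit well before the midpoint. The forecaster expected benzylic and conjugative assistance to keep the barrier modest.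

Two conventions apply to all that comes next. What follows is electronic energy at B3LYP-D3(BJ)/def2-SVP in the gas phase wherever nothing else is named, with each barrier counted from the minimum at the reactant end of the path. Bond orders are Wiberg bond orders in the IAO basis and charges are IAO charges.

Where does the transition state lie? The transition state comes at 24% of the stretch of the path in which the bonds change. The blind forecast that the transition state would be early holds: judged by how far the bond changes have come, the transition state is early. Attention goes to C8-N5 and C2-N3 in this region of the path. 25% into the stretch of the path in which the bonds change, the electronic energy at B3LYP-D3(BJ)/def2-SVP in the gas phase stands at 4.3 kcal/mol above the minimum at the reactant end of the path; C8-N5 is 1.94 Å long (bond order 0.51), C2-N3 is 1.65 Å long (0.74).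

How high is the saddle? The calculation gives the step a 4.3 kcal/mol barrier in electronic energy above the minimum at the reactant end of the path at B3LYP-D3(BJ)/def2-SVP in the gas phase. Beside it stands an 8.7 kcal/mol barrier in electronic energy above the minimum at the reactant end of the path at ωB97M-V/def2-TZVP//B3LYP-D3(BJ)/def2-SVP in the gas phase. On the height, the blind forecast of 25.0 kcal/mol for the barrier in electronic energy above the minimum at the reactant end of the path at B3LYP-D3(BJ)/def2-SVP in the gas phase came out 20.7 kcal/mol too high.

Do C8-N5 and C2-N3 change together or one after the other? The blind forecast that C8-N5 would change before C2-N3 along the path has the numbers leaning its way: near the saddle they put C8-N5 ahead, though not by enough on every measure for a firm call. Now the shape of the path. The forecast that the path would run in one stage holds: along the path the bonds change in one stage.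

Then C8-N5 and C2-N3 come up once more. 99% into the stretch of the path in which the bonds change, the electronic energy at B3LYP-D3(BJ)/def2-SVP in the gas phase stands at 27.6 kcal/mol below the minimum at the reactant end of the path; C8-N5 is 2.54 Å long (bond order 0.04), C2-N3 is 2.52 Å long (0.05). The point at 99% of that stretch is not the path's end: its energy stands 9.5 kcal/mol above the minimum at the product end of the path. The step has a reaction energy of -37.1 kcal/mol in electronic energy between the minima at the two ends of the path at B3LYP-D3(BJ)/def2-SVP in the gas phase.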